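`C[C:7](=O)[C:9](C)(N)[CH:1](C)C`

Which bonds have to be made and broken between C7, C9, C1 and H1? Take the step as drawn: `C[C:7](=O)[C:9](C)(N)[CH:1](C)C>>C[C:9](N)=[C:1](C)C.C[CH:7]=O`. This step is classed by the bonds that change in it: a carbon-hydrogen bond forms, a carbon-carbon bond breaks, a carbon-hydrogen bond breaks and a carbon-carbon single bond becomes a double bond; the other members are steps that start from one molecule, taken from two public data sets and computed anew, that share this pattern. Of a structure only the changing bonds, and which of them have an atom in common, decide on membership; 10 non-hydrogen atoms is the largest member's size. What is the starting molecule? It is an amino ketone, with no ring and no charge as drawn. C7 is its carbonyl carbon, double-bonded to oxygen and carrying a methyl group and C9. C9, the neighbouring carbon, has no hydrogen: it bears a methyl group, the amino group, C7 and C1. C1 bears two methyl groups, H1 and C9. Which carbon gives up the hydrogen? C1-H1 breaks and C7-H1 forms, so H1 passes from C1 to C7. What happens to the carbon chain between C7 and C1? C9-C7 breaks, which splits the molecule in two, and C9-C1 rises to a double bond. How many molecules come out? You get two. One is an enamine: the new double bond joins C9, now bearing its methyl and amino groups, to C1, now bearing its two methyl groups. The other is acetaldehyde, where C7 now bears oxygen, a methyl group and the former H1. And the saddle point on the way? At that point the reacting atoms C7, C9, C1 and H1 form a ring of four atoms. Counted from the minimum at the reactant end of the path: electronic energies, gas phase, geometries from B3LYP-D3(BJ)/def2-SVP throughout. At B3LYP/def2-SVP this step's barrier is 67.3 kcal/mol, at B3LYP-D3(BJ)/def2-SVP 67.2 kcal/mol: a move by -0.1 kcal/mol. Among the 309 steps of its class computed alike the median move is -0.2 kcal/mol; between -0.6 kcal/mol and +0.3 kcal/mol lie eight of ten: this step lies inside that span. The class's median move is small, -0.2 kcal/mol, so it is the allowance that counts; the barrier at B3LYP-D3(BJ)/def2-SVP of a next step computed alike is estimated by its barrier at B3LYP/def2-SVP with the class's median added, give or take 0.5 kcal/mol: of the steps counted, eight of ten or more bear that out. This step's own barriers, 67.3 kcal/mol at B3LYP/def2-SVP and 67.2 kcal/mol at B3LYP-D3(BJ)/def2-SVP, differ by 0.1 kcal/mol; adding the median gives 67.1 kcal/mol and leaves 0.1 kcal/mol: within the allowance. This step belongs to the 309 steps counted.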